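Question: for the rearrangement `CO[C:5]1([O:4]C)[O:6][CH:2]1N>>CO[C:5](=[O:6])[CH:2](N)[O:4]C`, how does the barrier change when the saddle point and its minima are taken from the level of their optimisation to each of the other levels?

Answer. At the saddle point the reacting atoms C2, O4, C5 and O6 form a ring of four atoms, and every bond that changes lies in it. The reactant `CO[C:5]1([O:4]C)[O:6][CH:2]1N` holds a three-membered ring made of C5, O6 and C2. C5 carries two methoxy groups, one of them through O4, and C2 carries the amino group and a hydrogen. The product `CO[C:5](=[O:6])[CH:2](N)[O:4]C` is an open chain in which C5 belongs to a methyl ester group and C2 bears both the amino group and the methoxy group of O4.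

Reading the two structures side by side gives the list of changes. C2-O6 breaks, which opens the three-membered ring. C5-O4 breaks, so the methoxy group leaves C5. C2-O4 forms, so the same methoxy group arrives on the neighbouring carbon. C5-O6 rises to a double bond and becomes the carbonyl group of the ester. The step is thus a shift of a methoxy group from C5 to C2, joined to the opening of the ring.

The saddle point and the minima on both sides were optimised at B3LYP-D3(BJ)/def2-SVP in the gas phase, and every other level is a single point on those geometries. Two questions are open. How much does the barrier move on going from the geometry's own level to each other level, and which way? How high does the barrier then stand at each level?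

Before any number, the convention: energies are given in electronic energy at B3LYP-D3(BJ)/def2-SVP in the gas phase, unless something else is named, and a barrier is counted from the minimum at the reactant end of the path.

The shifts come first, starting with the level that differs only by the dispersion term. The calculation gives that at B3LYP-D3(BJ)/def2-SVP, in electronic energy, the D3(BJ) dispersion term moves the barrier, counted from the minimum at the reactant end of the path, by 0.5 kcal/mol, which counts as about the same. Next comes the change to the second level, for which the calculation gives that in electronic energy in the gas phase, the change from B3LYP-D3(BJ)/def2-SVP to M06-2X/def2-TZVP//B3LYP-D3(BJ)/def2-SVP raises the barrier, counted from the minimum at the reactant end of the path, by 6.6 kcal/mol. For the third, the calculation gives that in electronic energy in the gas phase, the change from B3LYP-D3(BJ)/def2-SVP to ωB97M-V/def2-TZVP//B3LYP-D3(BJ)/def2-SVP raises the barrier, counted from the minimum at the reactant end of the path, by 3.4 kcal/mol.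

Now the barriers themselves, in the same order of levels. The calculation gives that, with the saddle point and the minima on both sides kept as optimised at B3LYP-D3(BJ)/def2-SVP, the barrier in electronic energy above the minimum at the reactant end of the path in the gas phase comes to 13.5 kcal/mol at B3LYP-D3(BJ)/def2-SVP, 14.0 kcal/mol at B3LYP/def2-SVP, 20.1 kcal/mol at M06-2X/def2-TZVP and 17.0 kcal/mol at ωB97M-V/def2-TZVP.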